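What could the forecaster see, and what stayed hidden from it? It saw the drawn reaction, the bonds that change, the level and the medium. It saw none of the calculated energies, lengths or bond orders. The reaction is `CN(C)[C:1]([O:5][C@H:8](C(=O)C(F)(F)F)[CH:3]=[CH2:6])=[CH2:9]>>CN(C)[C:1](=[O:5])[CH2:9][CH2:6]/[CH:3]=[CH:8]\C(=O)C(F)(F)F`.

As drawn, from left to right, this step is a Claisen-type [3,3]-sigmatropic rearrangement of an allyl vinyl or allyl aryl ether, sulfide or amine.

What can anyone read off the drawing? In the reactant C1 carries the dimethylamino group, is double-bonded to C9 and is joined by a single bond to O5. O5 is bonded to C8, and C8 bears the trifluoroacetyl group and C3. C3 is double-bonded to C6. C9-C6 forms and O5-C8 breaks. C1-O5 rises to a double bond, and so does C8-C3, while C9-C1 and C3-C6 each drop to a single bond. The path in question runs through a boat: at the saddle point the six reacting atoms C9, C1, O5, C8, C3 and C6 form a ring that lies roughly as in the boat form of cyclohexane.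

What could be reasoned from that alone? The forecaster reasoned that the lone pair on the nitrogen of the dimethylamino group would push electron density into the developing amide carbonyl. It reasoned that the trifluoroacetyl group on C8 would resist cation-like character at C8 and keep the barrier from dropping as far as it otherwise would. The forecaster judged that a boat path would lie above the chair alternative. It concluded that a strongly downhill step with a ring loosened by the amino group should pass through an early transition state. It expected a long forming bond C9-C6 and a breaking bond O5-C8 only moderately stretched.

To test any of this, the first thing to know is the height of the climb. Unless something else is named, barriers are counted from the reactant at its lowest located minimum and given in electronic energy, in the gas phase, at M06-2X/def2-TZVP//B3LYP-D3(BJ)/def2-SVP. One set of structures, the saddle point and the minima on both sides as optimised at B3LYP-D3(BJ)/def2-SVP, gives a barrier in electronic energy above the reactant at its lowest located minimum in the gas phase of 19.3 kcal/mol at B3LYP-D3(BJ)/def2-SVP, 26.0 kcal/mol at M06-2X/6-311+G(d,p), 24.8 kcal/mol at ωB97M-V/def2-TZVP, 22.9 kcal/mol at ωB97X-D/def2-TZVP and 25.8 kcal/mol at M06-2X/def2-TZVP. The blind forecast of 27.0 kcal/mol for the barrier in electronic energy above the reactant at its lowest located minimum at M06-2X/def2-TZVP//B3LYP-D3(BJ)/def2-SVP in the gas phase turned out 1.2 kcal/mol too high, which counts as a hit.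

Does the surrounding medium matter to that climb? Going from the gas phase to the SMD (solvation model based on density) continuum model of acetonitrile at B3LYP-D3(BJ)/def2-SVP, in electronic energy, moves the barrier, counted from the reactant at its lowest located minimum, by 0.4 kcal/mol: the two values count as about the same. Going from the gas phase to the SMD (solvation model based on density) continuum model of toluene at B3LYP-D3(BJ)/def2-SVP, in electronic energy, moves the barrier, counted from the reactant at its lowest located minimum, by 0.4 kcal/mol: the two values count as about the same.

And what lies at the far end of the path? For the step as a whole the calculation gives a -39.3 kcal/mol reaction energy at M06-2X/def2-TZVP//B3LYP-D3(BJ)/def2-SVP in the gas phase, in electronic energy, between the reactant and the product, each at its lowest located minimum.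

Is the saddle point a true one, and how does the path run? The optimised structure has a single imaginary frequency of 375i cm-1, and the path runs in one stage.

Next comes the geometry, one bond at a time. The finished new bond has a C9-C6 distance of 1.56 Å at the product end of the path, and the saddle point has a C9-C6 distance of 2.73 Å at the transition state. The forecast of 2.35 Å for C9-C6 turned out 0.38 Å too short.

The bond that breaks needs the same two points. The path opens with an O5-C8 distance of 1.41 Å at the reactant end of the path, and the saddle point has an O5-C8 distance of 1.88 Å at the transition state. The forecast of 2.05 Å for O5-C8 turned out 0.17 Å too long.

Lengths alone leave open how far each bond has come, and that needs a measure. By bond order is meant the Wiberg bond order in the IAO basis, by charge the IAO charge, at B3LYP-D3(BJ)/def2-SVP. The saddle point carries a C9-C6 bond order of 0.19 at the transition state and an O5-C8 bond order of 0.47. The two new double bonds stand at a C1-O5 bond order of 1.22 and a C8-C3 bond order of 1.26. The two old double bonds stand at a C9-C1 bond order of 1.49 and a C3-C6 bond order of 1.66.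

What does the motion across the saddle point involve? O5-C8 makes up 74% of the stretching of the two forming and breaking bonds in the imaginary mode, and C9-C6 makes up 26% of the stretching of the two forming and breaking bonds in the imaginary mode.

Which bond moves ahead of the other? Along the path O5-C8 changes before C9-C6, and at the transition state, O5-C8 is further along than C9-C6.

How far along is the whole event at that point? C9-C6 stands at 19% of its change in bond order at the transition state, and O5-C8 stands at 51% of its change in bond order. On average the two forming and breaking bonds stand at 35% of their change in bond order. The blind forecast that the transition state would be early holds: the saddle point is early.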